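`C=C[N:9]=[N+:2]=[N-:4].C[C:7]#[C:3]C1OCCO1`

Two bonds have to be made, N9-C3 and N4-C7, and the drawing shows where: `C=C[N:9]=[N+:2]=[N-:4].C[C:7]#[C:3]C1OCCO1>>C=C[n:9]1[n:2][n:4][c:7](C)[c:3]1C1OCCO1`. None has to be broken outright: the atoms joined in the two partners stay joined in the product.

In `C=C[N:9]=[N+:2]=[N-:4]`, N9 carries a vinyl group, N4 is the terminal nitrogen, and N2 stands between them. In `C[C:7]#[C:3]C1OCCO1`, the triple bond C3-C7 has a methyl group on C7 and, on C3, a five-membered ring with two oxygen atoms. So N9 ends up on the carbon with the oxygen ring, and N4 on the carbon with the methyl group. The product `C=Cn1nnc(C)c1C1OCCO1` holds a new five-membered ring of three nitrogen atoms and two carbon atoms.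

The step drawn here, read from left to right, is a 1,3-dipolar cycloaddition of an azide to an alkyne.

How high is the saddle point on the way there? Does that height stay put when the method of calculation changes? What does the surrounding medium do to it? And where does the path end?

Any height needs a convention. Here the level is ωB97M-V/def2-TZVP//B3LYP-D3(BJ)/def2-SVP in the gas phase, energies are told in electronic energy and a barrier is measured from the complex of the two partners, save where something else is named. On that footing, the step has a barrier of 23.4 kcal/mol above the complex of the two partners, in electronic energy at ωB97M-V/def2-TZVP//B3LYP-D3(BJ)/def2-SVP in the gas phase.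

Does that height depend on the method applied to the same structures? Here the structures stay fixed and only the evaluation of their energies changes. With the saddle point and the minima on both sides kept as optimised at B3LYP-D3(BJ)/def2-SVP, the barrier in electronic energy above the complex of the two partners in the gas phase comes to 18.5 kcal/mol at B3LYP-D3(BJ)/def2-SVP, 21.0 kcal/mol at B3LYP-D3(BJ)/def2-TZVP, 25.8 kcal/mol at M06-2X/def2-TZVP and 23.4 kcal/mol at ωB97M-V/def2-TZVP.

How large is the step away from the method that made the geometries? Set against B3LYP-D3(BJ)/def2-SVP, B3LYP-D3(BJ)/def2-TZVP//B3LYP-D3(BJ)/def2-SVP raises the barrier, counted from the complex of the two partners, by 2.5 kcal/mol; both barriers are in electronic energy in the gas phase. Set against B3LYP-D3(BJ)/def2-SVP, M06-2X/def2-TZVP//B3LYP-D3(BJ)/def2-SVP raises the barrier, counted from the complex of the two partners, by 7.3 kcal/mol; both barriers are in electronic energy in the gas phase.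

And the medium? The method that made the geometries stays, and the empty surroundings give way to a continuum, with two models for each of two solvents. The first solvent comes in both models. At B3LYP-D3(BJ)/def2-SVP, in electronic energy, a conductor-like polarizable continuum model of acetonitrile in place of the gas phase raises the barrier, counted from the complex of the two partners, by 1.2 kcal/mol. At B3LYP-D3(BJ)/def2-SVP, in electronic energy, the SMD (solvation model based on density) continuum model of acetonitrile in place of the gas phase moves the barrier, counted from the complex of the two partners, by 0.8 kcal/mol: the two values count as about the same. The second solvent takes the same two models. At B3LYP-D3(BJ)/def2-SVP, in electronic energy, a conductor-like polarizable continuum model of toluene in place of the gas phase moves the barrier, counted from the complex of the two partners, by 0.7 kcal/mol: the two values count as about the same. At B3LYP-D3(BJ)/def2-SVP, in electronic energy, the SMD (solvation model based on density) continuum model of toluene in place of the gas phase moves the barrier, counted from the complex of the two partners, by 0.0 kcal/mol: the two values count as about the same.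

Where does the step lead?

The path shows a reaction energy that comes to -66.6 kcal/mol between the minima at the two ends of the path, in electronic energy at B3LYP-D3(BJ)/def2-SVP in the gas phase.

The step has a reaction energy that comes to -68.0 kcal/mol between the minima at the two ends of the path, in electronic energy at ωB97M-V/def2-TZVP//B3LYP-D3(BJ)/def2-SVP in the gas phase.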